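Which bonds have to be made and broken in `C/[N:4]=[C:7](\O)[C@@H:5](C)[C:9]#N>>C[N:4]([C:9]#N)/[C:7](O)=[CH:5]\C`? N4-C9 has to be made and C5-C9 has to be broken: the cyano group changes its point of attachment, from C5 to N4, and it does so through its carbon, C9.

The steps of its class are taken from two public data sets and computed anew: those in which the same pattern of bonds between the same elements forms, breaks and changes in order.

What is the starting molecule? It is an open chain with no ring. At its centre stands C7, which bears a hydroxyl group and is joined to N4 by a double bond and to C5 by a single bond. N4 bears a methyl group. C5 is a stereocentre: it bears one hydrogen, a methyl group and the cyano group.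

Which other bonds have to change? Two bonds of the chain between N4 and C5 are involved. C5-C7 rises to a double bond and C7-N4 drops to a single bond. The triple bond of the cyano group stays as drawn, and no hydrogen changes its place.

Which atoms take part at the saddle point? The reacting atoms are N4, C5, C7 and C9, and at the saddle point they form a ring of four atoms.

What is new in the product? It is an enol. N4 now bears the cyano group beside its methyl group, and its link to C7 is a single bond. C5 is a stereocentre no longer: it bears its hydrogen and its methyl group at one end of the new carbon-carbon double bond.

The geometries come from B3LYP-D3(BJ)/def2-SVP; the barriers, electronic energies in the gas phase, count from the minimum at the reactant end of the path. 60.2 kcal/mol at B3LYP/def2-SVP, 60.0 kcal/mol at B3LYP-D3(BJ)/def2-SVP: this step's barrier moves by -0.2 kcal/mol between the two. Among the 282 steps of its class computed alike the median move is -0.1 kcal/mol; between -0.8 kcal/mol and +0.5 kcal/mol lie eight of ten: this step lies inside that span. Between B3LYP/def2-SVP and B3LYP-D3(BJ)/def2-SVP the class's median move is small, -0.1 kcal/mol: on a next step of this class computed alike it is the allowance that counts: 0.7 kcal/mol around the barrier at B3LYP/def2-SVP with the median added, as in eight of ten or more of these steps. This step's own sum, 60.1 kcal/mol, misses its barrier at B3LYP-D3(BJ)/def2-SVP by 0.1 kcal/mol: within the allowance; taken as it is, the barrier at B3LYP/def2-SVP misses that at B3LYP-D3(BJ)/def2-SVP by 0.2 kcal/mol; this step is itself among the 282 steps counted.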